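Student: When somebody quotes the barrier of this cycloaddition, which number is meant?

Tutor: Start with the structures as drawn. In the diene `[CH2:6]=[CH:4]/[CH:1]=[CH:3]/N(C)C`, C3 carries the dimethylamino group and C6 is a bare methylene end. In the alkene `C/[CH:9]=[CH:7]/C#N`, C7 carries the cyano group and C9 a methyl group. C6-C7 forms and C3-C9 forms. C6-C4, C1-C3 and C7-C9 each drop to a single bond, while C4-C1 rises to a double bond. The reacting atoms form a ring of six at the endo transition state, and the product is `C[C@H]1[C@H](C#N)CC=C[C@@H]1N(C)C`.

The forecaster reasoned that the nitrogen lone pair pushes density toward C6 and, mistakenly, that the cyano group makes C7 the receiving carbon, a role that in fact falls to the far carbon, C9. From that mistaken premise it reasoned that the pairing of C6 with C7 should ease the climb compared with unsubstituted partners. The methyl and dimethylamino groups were expected to work against that. For the reaction energy the forecaster thought of two pi bonds traded for two sigma bonds, and it expected the lost conjugation of the diene to take something back.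

Now a convention is needed: unless something else is named, an energy here is an electronic energy at ωB97M-V/def2-TZVP on geometries from B3LYP-D3(BJ)/def2-SVP in the gas phase, and a barrier is counted from the separated molecules. For this saddle point the calculation finds a barrier in electronic energy above the separated molecules at ωB97M-V/def2-TZVP//B3LYP-D3(BJ)/def2-SVP in the gas phase that comes to 23.1 kcal/mol. On the height of the climb, the blind forecast of 15.0 kcal/mol for the barrier in electronic energy above the separated molecules at ωB97M-V/def2-TZVP//B3LYP-D3(BJ)/def2-SVP in the gas phase came out 8.1 kcal/mol too low. The product side shows a reaction energy in electronic energy between the separate, relaxed molecules of the two sides at ωB97M-V/def2-TZVP//B3LYP-D3(BJ)/def2-SVP in the gas phase that comes to -37.5 kcal/mol. The blind forecast of -38.0 kcal/mol for the reaction energy in electronic energy between the separate, relaxed molecules of the two sides at ωB97M-V/def2-TZVP//B3LYP-D3(BJ)/def2-SVP in the gas phase came out 0.5 kcal/mol too low, which counts as a hit.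

Next, change the kind of energy and keep the saddle point. With vibrations included, going from electronic energy to electronic energy with zero-point energy at B3LYP-D3(BJ)/def2-SVP in the gas phase raises the barrier, counted from the separated molecules, by 2.0 kcal/mol. One kind further, going from electronic energy to enthalpy at B3LYP-D3(BJ)/def2-SVP in the gas phase moves the barrier, counted from the separated molecules, by 0.9 kcal/mol, which counts as about the same. With the harmonic free energy, going from electronic energy to free energy (harmonic, 1 atm) at B3LYP-D3(BJ)/def2-SVP in the gas phase raises the barrier, counted from the separated molecules, by 15.6 kcal/mol. The treatment of low modes after Grimme lets each vibration's entropy lie between that of a harmonic oscillator and that of a free rotor, nearer the rotor the softer the vibration, while zero-point energy and enthalpy stay harmonic. With that treatment and the other standard state, the same step has a barrier in free energy (low modes after Grimme, 1 M) above the separated molecules at ωB97M-V/def2-TZVP//B3LYP-D3(BJ)/def2-SVP in the gas phase that comes to 37.4 kcal/mol.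

Finally, move the starting point of the count to the complex that the two molecules form, which yields a barrier in electronic energy above the complex of the two partners at ωB97M-V/def2-TZVP//B3LYP-D3(BJ)/def2-SVP in the gas phase that comes to 25.4 kcal/mol.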